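Notes to self, starting from the drawing `CCC[C:3]1(CCC)[N:2]=[N:7][CH2:9][S:8]1>>CCC[C-:3](CCC)[S+:8]=[CH2:9].[N:2]#[N:7]`: C3 carries two propyl groups, C9 carries two hydrogens, N2 and N7 carry no substituents, and S8 has only its two ring bonds.

The step drawn here, read from left to right, is a loss of dinitrogen from a 2,5-dihydro-1,3,4-thiadiazole to a reactive thiocarbonyl ylide, which goes on to a thiirane in the Barton-Kellogg olefination.

The reactant `CCC[C:3]1(CCC)[N:2]=[N:7][CH2:9][S:8]1` is a five-membered ring made of one sulfur, two nitrogens and two carbons. Going round it once: C3 is bonded to N2 and S8, N2 is double-bonded to N7, and C9 links N7 to S8. Two bonds break, C9-N7 and N2-C3, and both belong to the ring. The two nitrogens leave as one molecule, `[N:2]#[N:7]`, in which N7-N2 rises to a triple bond. What remains is the open chain `[CH2:9]=[S+:8][C-:3](CCC)CCC`, with C9, S8 and C3 in a row. In it, C9-S8 rises to a double bond, S8 bears a formal positive charge and C3 bears a formal negative charge. These two formal charges cancel, and this product is neutral overall.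

Gas phase, electronic energies, barriers from the reactant at its lowest located minimum; the geometries come from B3LYP-D3(BJ)/def2-SVP. From B3LYP-D3(BJ)/def2-SVP to B3LYP-D3(BJ)/def2-TZVP this step's barrier goes from 30.7 kcal/mol to 25.5 kcal/mol: by -5.2 kcal/mol. The moves of 36 steps computed alike in its class have the median -4.2 kcal/mol; between -5.2 kcal/mol and -3.7 kcal/mol fall eight of ten moves: this step lies at the lower edge of that span. The class's median added to the barrier at B3LYP-D3(BJ)/def2-SVP estimates the barrier at B3LYP-D3(BJ)/def2-TZVP for a next step computed alike, 1.0 kcal/mol being the allowance: of the steps counted, eight of ten or more bear that out. Before anything is added, this step's two barriers stand 5.2 kcal/mol apart; after the median is added the sum, 26.5 kcal/mol, stands 1.0 kcal/mol away, within the allowance. This step belongs to the 36 steps counted.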